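`COC[CH2:5][CH2:3][Se@@:2](C)=[O:9]`

Start with the selenium. Se2 carries a methyl group, the oxygen O9 and the chain carbon C3. C3 is joined to C5, and C5 bears H5 and a methoxymethyl group. The step as drawn is `COC[CH2:5][CH2:3][Se@@:2](C)=[O:9]>>COC[CH:5]=[CH2:3].C[Se:2][OH:9]`. As drawn, from left to right, this step is a selenoxide syn elimination. The H5-O9 bond forms, the H5-C5 and C3-Se2 bonds break, C3-C5 rises to a double bond and Se2-O9 drops to a single bond, with the reacting atoms in a ring of five atoms at the transition state.

From these structures, the forecaster reasoned that the ether oxygen would give the new double bond no help. It concluded that this substrate should behave like a plain alkyl selenoxide. The forecaster argued that the polarised selenium-oxygen bond would leave O9 basic enough to pull H5 away cheaply. A low barrier should come of that. For the overall balance, the forecaster reasoned that giving up C3-Se2 and H5-C5 for H5-O9 and a carbon-carbon double bond should pay. It expected the step to run moderately downhill.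

Now the height of the climb. The level is ωB97M-V/def2-TZVP//B3LYP-D3(BJ)/def2-SVP in the gas phase and the energies are given in electronic energy, unless something else is named; a barrier is counted from the reactant at its lowest located minimum. The calculation gives a 27.0 kcal/mol barrier in electronic energy above the reactant at its lowest located minimum at ωB97M-V/def2-TZVP//B3LYP-D3(BJ)/def2-SVP in the gas phase. The blind forecast of 20.0 kcal/mol for the barrier in electronic energy above the reactant at its lowest located minimum at ωB97M-V/def2-TZVP//B3LYP-D3(BJ)/def2-SVP in the gas phase was 7.0 kcal/mol too low.

The same saddle point can be quoted in other kinds of energy. Next comes a 23.1 kcal/mol barrier in electronic energy with zero-point energy above the reactant at its lowest located minimum at ωB97M-V/def2-TZVP//B3LYP-D3(BJ)/def2-SVP in the gas phase. The enthalpy of activation is the heat content of the saddle point minus that of the reactant, with vibrations and thermal motion counted in. Here that is a 23.1 kcal/mol barrier in enthalpy above the reactant at its lowest located minimum at ωB97M-V/def2-TZVP//B3LYP-D3(BJ)/def2-SVP in the gas phase. Free energy brings a 22.8 kcal/mol barrier in free energy (harmonic, 1 atm) above the reactant at its lowest located minimum at ωB97M-V/def2-TZVP//B3LYP-D3(BJ)/def2-SVP in the gas phase. The low-mode treatment gives a 22.9 kcal/mol barrier in free energy (low modes after Grimme, 1 atm) above the reactant at its lowest located minimum at ωB97M-V/def2-TZVP//B3LYP-D3(BJ)/def2-SVP in the gas phase. A change of standard state brings a 22.8 kcal/mol barrier in free energy (harmonic, 1 M) above the reactant at its lowest located minimum at ωB97M-V/def2-TZVP//B3LYP-D3(BJ)/def2-SVP in the gas phase. With both changes, the figure is a 22.9 kcal/mol barrier in free energy (low modes after Grimme, 1 M) above the reactant at its lowest located minimum at ωB97M-V/def2-TZVP//B3LYP-D3(BJ)/def2-SVP in the gas phase.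

Then the method. Keeping the structures of the saddle point and of the minima on both sides as B3LYP-D3(BJ)/def2-SVP gave them, the barrier in electronic energy above the reactant at its lowest located minimum in the gas phase is 20.7 kcal/mol at B3LYP-D3(BJ)/def2-SVP, 22.4 kcal/mol at B3LYP-D3(BJ)/6-31G(d), 22.3 kcal/mol at PBE0-D3(BJ)/def2-SVP, 27.5 kcal/mol at ωB97X-D/def2-TZVP and 27.0 kcal/mol at ωB97M-V/def2-TZVP. Line by line, set against B3LYP-D3(BJ)/def2-SVP, B3LYP-D3(BJ)/6-31G(d)//B3LYP-D3(BJ)/def2-SVP raises the barrier, counted from the reactant at its lowest located minimum, by 1.7 kcal/mol, both in electronic energy in the gas phase. Next, set against B3LYP-D3(BJ)/def2-SVP, PBE0-D3(BJ)/def2-SVP//B3LYP-D3(BJ)/def2-SVP raises the barrier, counted from the reactant at its lowest located minimum, by 1.6 kcal/mol, both in electronic energy in the gas phase. And set against B3LYP-D3(BJ)/def2-SVP, ωB97X-D/def2-TZVP//B3LYP-D3(BJ)/def2-SVP raises the barrier, counted from the reactant at its lowest located minimum, by 6.8 kcal/mol, both in electronic energy in the gas phase.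

Solvent comes last. Going from the gas phase to a conductor-like polarizable continuum model of acetonitrile at B3LYP-D3(BJ)/def2-SVP, in electronic energy, raises the barrier, counted from the reactant at its lowest located minimum, by 1.8 kcal/mol. For the second acetonitrile model, going from the gas phase to the SMD (solvation model based on density) continuum model of acetonitrile at B3LYP-D3(BJ)/def2-SVP, in electronic energy, raises the barrier, counted from the reactant at its lowest located minimum, by 1.4 kcal/mol. Toluene is next: going from the gas phase to a conductor-like polarizable continuum model of toluene at B3LYP-D3(BJ)/def2-SVP, in electronic energy, moves the barrier, counted from the reactant at its lowest located minimum, by 0.9 kcal/mol, which counts as about the same. Its second model completes the set: going from the gas phase to the SMD (solvation model based on density) continuum model of toluene at B3LYP-D3(BJ)/def2-SVP, in electronic energy, moves the barrier, counted from the reactant at its lowest located minimum, by 0.4 kcal/mol, which counts as about the same.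

Now where the step leads. The path ends with a reaction energy of -0.5 kcal/mol in electronic energy between the minima at the two ends of the path at ωB97M-V/def2-TZVP//B3LYP-D3(BJ)/def2-SVP in the gas phase. The geometry's own method shows a reaction energy of -3.6 kcal/mol in electronic energy between the minima at the two ends of the path at B3LYP-D3(BJ)/def2-SVP in the gas phase. The separated products show a reaction energy of 3.6 kcal/mol in electronic energy between the separate, relaxed molecules of the two sides at ωB97M-V/def2-TZVP//B3LYP-D3(BJ)/def2-SVP in the gas phase. The blind forecast of -9.0 kcal/mol for the reaction energy in electronic energy between the separate, relaxed molecules of the two sides at ωB97M-V/def2-TZVP//B3LYP-D3(BJ)/def2-SVP in the gas phase was 12.6 kcal/mol too low.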